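On the reactant side we have two molecules: `N[CH:8]=[O:2]`, a formyl carbon bearing an amino group and a doubly bonded oxygen, and `NNC[CH3:6]`, a hydrazine whose substituted nitrogen carries an ethyl group. The product is `NNC[CH2:6][CH:8](N)[OH:2]`. Reading the two sides against each other, C8-C6 forms, O2-H6 forms, and C6-H6 breaks, while C8-O2 drops to a single bond. The four reacting atoms C6, H6, O2 and C8 close a ring of four atoms at the transition state. We note for both ends of what comes next that at the reactant end of the path the two partners lie side by side in one complex.

Bond by bond, the Wiberg order (IAO basis, at B3LYP-D3(BJ)/def2-SVP) at the reactant end of the path, then at the transition state, then at the product end: C8-C6 0.00, 0.25, 0.97; O2-H6 0.02, 0.59, 0.87; C6-H6 0.94, 0.21, 0.00; C8-O2 1.73, 1.22, 0.95.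

C8-C6, O2-H6 and C6-H6 are three of the four sides of that ring, and for them the synchronicity at the transition state is 0.72: it is counted only over the bonds that form or break (C8-C6, O2-H6 and C6-H6), not over those that only change their order, and 1 would mean that all of them have gone through the same share of their change in bond order. C6-H6 is the bond from the terminal methyl carbon of the ethyl group to the hydrogen that ends on the carbonyl oxygen. For the motion across the saddle point, the transition state has a single imaginary frequency of 1167i cm-1; of the stretching of the three forming and breaking bonds in that mode C6-H6 makes up the largest share, 73%.

The IAO charges on the named atoms, at B3LYP-D3(BJ)/def2-SVP, in e, each at the reactant end of the path, at the transition state and at the product end: C6 -0.39, -0.63, -0.27; H6 0.16, 0.33, 0.33; O2 -0.48, -0.49, -0.54; C8 0.30, 0.31, 0.21.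

C6 is the methyl carbon of the ethyl group, one methylene away from the hydrazine nitrogen, and in the product it is the methylene joined to C8. In the calculation, C6 is more negative at the transition state than at either end of the path: by 0.24 e than at the reactant end, by 0.36 e than at the product end. On the drawing C6 is one end of the C6-H6 bond named in the imaginary mode, and it is also one end of C8-C6. H6 is the other end of C6-H6, a methyl hydrogen on the reactant side and the hydroxyl hydrogen on O2 on the product side. Here among the named atoms H6 has become more positive by 0.17 e on the way to the transition state, more than any other.

For the two bonds made and the one bond broken around C6, H6, O2 and C8, the computed step has a barrier in electronic energy above the separated molecules at ωB97M-V/def2-TZVP//B3LYP-D3(BJ)/def2-SVP in the gas phase that comes to 76.1 kcal/mol.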